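Start with what the drawings show. In `[O-:6]/[S+:2]=[CH:9]/c1ccc(C(F)(F)F)cc1` and `CC(C)/[CH:9]=[S+:2]/[O-:6]`, C9 is double-bonded to S2, S2 carries O6, and the group that varies sits directly on C9: a 4-(trifluoromethyl)phenyl ring in one reaction, an isopropyl group in the other. The second reactant, `[CH:5]#[C:4]C(F)(F)F`, is the same in both, with a trifluoromethyl group on C4 and a hydrogen on C5. C9-C5 and O6-C4 are the new bonds. The drawn product is a five-membered ring. The change therefore stands on an atom that gains a bond. What could anyone claim from these drawings alone?

The forecaster reasoned that the trifluoromethyl group would make the alkyne electron-poor, and that the barrier would follow how readily the C9 end could donate electron density. It reasoned that the aryl ring would make C9 a weaker donor through conjugation and through the pull of its own trifluoromethyl group. It expected that conjugation to be lost on the way to the transition state, at a further cost in energy. It thought the isopropyl group would be a donor with no conjugation to lose. The forecaster concluded that the isopropyl member would have the lower barrier, and it guessed a size for the gap.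

Unless something else is named, an energy here is an electronic energy at ωB97M-V/def2-TZVP on geometries from B3LYP-D3(BJ)/def2-SVP in the gas phase, and a barrier is counted from the separated molecules. The blind forecast that the isopropyl member would have the lower barrier does not hold: the barrier in electronic energy above the separated molecules at ωB97M-V/def2-TZVP//B3LYP-D3(BJ)/def2-SVP in the gas phase for the isopropyl member, 19.2 kcal/mol, is higher than that for the 4-(trifluoromethyl)phenyl member, 17.4 kcal/mol. On the size of the gap, the blind forecast of 3.0 kcal/mol for the gap by which the isopropyl member would lie below the other, both barriers taken in electronic energy above the separated molecules at ωB97M-V/def2-TZVP//B3LYP-D3(BJ)/def2-SVP in the gas phase, came out 4.8 kcal/mol too large.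

A sceptic wants that margin stated directly, from one member to the other. The barrier in electronic energy above the separated molecules at ωB97M-V/def2-TZVP//B3LYP-D3(BJ)/def2-SVP in the gas phase of the 4-(trifluoromethyl)phenyl member lies 1.8 kcal/mol below that of the isopropyl member.

What has to be known next is the geometry at the saddle point. The group sits on C9. The bond to ask about is C9-C5. The optimised structures have C9-C5 at 2.23 Å and O6-C4 at 2.15 Å at the transition state of the isopropyl member, against C9-C5 at 2.24 Å and O6-C4 at 2.10 Å at the transition state of the 4-(trifluoromethyl)phenyl member. The other new bond is O6-C4, at the far end of the reacting unit from the group. O6-C4 at the transition state of the 4-(trifluoromethyl)phenyl member, 2.10 Å, is shorter than that bond at the transition state of the isopropyl member, 2.15 Å.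

Distances alone leave open how far the bonding has come, and that needs a definition: the bond orders are of Wiberg's kind, in the IAO basis, at B3LYP-D3(BJ)/def2-SVP. The two members are about the same in the C9-C5 distance, the mean share of their change in bond order that the two forming bonds have made and the synchronicity, all at the transition state. Where on the path do the two saddle points stand? The transition state is early in both members. And where does the step end? The reaction energy in electronic energy between the separate, relaxed molecules of the two sides at ωB97M-V/def2-TZVP//B3LYP-D3(BJ)/def2-SVP in the gas phase for the 4-(trifluoromethyl)phenyl member, -56.5 kcal/mol, is higher than that for the isopropyl member, -57.6 kcal/mol.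

One check is left: the barriers from the method that produced the geometries. The barrier in electronic energy above the separated molecules at B3LYP-D3(BJ)/def2-SVP in the gas phase for the isopropyl member, 9.2 kcal/mol, and that for the 4-(trifluoromethyl)phenyl member, 8.6 kcal/mol, are about the same.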